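Bonds to make and break, by atom label, in `[H]/N=[CH:9]/[N:7]=[C:2](O)O>>N=[C:9]=[N:7][CH:2](O)O`: C2-H9 forms and C9-H9 breaks. A carbon-hydrogen bond forms, a carbon-hydrogen bond breaks, a carbon-nitrogen single bond becomes a double bond and a carbon-nitrogen double bond becomes a single bond: this pattern the step shares with the other members of its class, steps that start from one molecule, all from two public data sets, all recomputed at one level. The sorting looks at the changing bonds and at which of them share an atom, at nothing beyond in the molecule; the members hold up to 8 non-hydrogen atoms.

The reactant is an open chain of six non-hydrogen atoms, neutral as drawn. At one end stands a nitrogen with one hydrogen, double-bonded to C9. C9 holds H9 and a single bond to N7. N7 carries no hydrogen and is bonded to C9 and C2 alone. C2, double-bonded to N7, bears two hydroxyl groups and no hydrogen as drawn. H9 is the one hydrogen on carbon in the reactant; the other three sit on the end nitrogen and on the two oxygens. The two carbons that exchange H9 are not neighbours, with N7 standing between them. At the saddle point H9, C9, N7 and C2, the reacting atoms, form a ring of four atoms. C9-N7 rises to a double bond and C2-N7 drops to a single bond. The product is a carbodiimide: C9 now bears only its two double bonds, to N7 and to the end nitrogen, and C2 bears the former H9, the two hydroxyl groups and N7, all on single bonds.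

Measured from the minimum at the reactant end of the path, the two barriers share one level, B3LYP-D3(BJ)/def2-SVP, which also gave geometries and harmonic frequencies; the gas counts as ideal, 1 atm, 298.15 K; in this class one molecule passes through the saddle point. From electronic to Gibbs free energy a barrier adds three changes: zero-point energy, thermal enthalpy, and entropy times minus the temperature. -4.1 kcal/mol: that is the correction of this step, whose barrier is 69.4 kcal/mol in electronic energy and 65.3 kcal/mol in free energy. Among 46 steps of this class the correction runs from -4.7 kcal/mol to -2.5 kcal/mol in four cases of five, with -3.7 kcal/mol as its median; the step told here lies inside that range. To estimate a further step of this class, take 3.7 kcal/mol off its electronic barrier and expect to be within 1.2 kcal/mol, as for at least four in five counted steps. 69.4 kcal/mol less 3.7 kcal/mol leaves 65.7 kcal/mol; computed: 65.3 kcal/mol; the gap, 0.4 kcal/mol, lies inside the margin.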